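How far along its path does the saddle point lie in the step `CC[C:3]#[N+:1][N-:8]C.C1COC([C:7]#[N:5])O1>>CC[c:3]1[n:1][n:8](C)[c:7](C2OCCO2)[n:5]1`, and does this step go with others of its kind?

Two new bonds have to be made, C3-N5 and N8-C7, and no bond has to be broken outright. Two further bonds change in order: the triple bonds C3-N1 and N5-C7 each give up bond order and stay on as ring bonds of the product.

Take the molecules in turn. One partner is `CC[C:3]#[N+:1][N-:8]C`. Its reacting chain runs from C3 through N1 to N8. C3 is joined to N1 by a triple bond, N1 carries the formal plus charge, and N8 carries the formal minus charge. The other partner is `C1COC([C:7]#[N:5])O1`, whose triple bond lies between C7 and N5.

As drawn, from left to right, this step is a 1,3-dipolar cycloaddition of a nitrile imine to a nitrile.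

Now the account of the atoms. C3 and N8, the two ends of the chain, take up the new bonds, and N1 in the middle takes up none. Both atoms of the other triple bond take up a new bond: C7 goes to N8, and N5 goes to C3.

Next, what the reacting atoms bear. C3 bears an ethyl group, with its methylene end directly on that carbon. N8 bears a methyl group. N1 and N5 bear no substituent. C7 bears a dioxolane ring, attached through the ring carbon that stands between the two ring oxygens and also holds one hydrogen. That ring has five members, two oxygens and three carbons, and it stays as drawn through the step.

The product is `CC[c:3]1[n:1][n:8](C)[c:7](C2OCCO2)[n:5]1`, and it holds every atom of both partners. Its new triazole ring has five members, three nitrogens and two carbons. Going round this ring one meets C3, N1, N8, C7 and N5, and then C3 again. N1 and N8 remain joined, and the formal charges of the chain are gone from the drawn product. On the finished ring, C3 keeps the ethyl group, N8 keeps the methyl group, and C7 keeps the dioxolane ring.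

Energies are electronic, at B3LYP-D3(BJ)/def2-SVP in the gas phase, counted from the complex of the two partners; how far a bond has come means the share made of its change in Wiberg bond order between the path's two ends. The step has a barrier of 8.8 kcal/mol and a reaction energy of -78.8 kcal/mol. The saddle point in numbers: C3-N5 2.27 Å (bond order 0.20) and N8-C7 2.19 Å (bond order 0.24). At the saddle point the two forming bonds have come 17% of their way on the mean; its class, 47 steps computed alike, has a median of 17%, with eight of ten from 15% to 18%: this step lies at that median. These steps split at their median reaction energy, -78.0 kcal/mol: the more downhill half has its saddle points at a median of 17%, the other half at 17%: within a point of each other: in this class the two halves do not part; this step is of the more downhill half. Three classes, computed alike and ordered by their median reaction energies, each with that median and, behind it, the median of how far the bonds have come at its saddle points: this step's class, 47 steps: -78.0 kcal/mol, 17%; a 1,3-dipolar cycloaddition of a nitrone to a nitrile, 57 steps: -16.6 kcal/mol, 40%; a 1,3-shift of a silyl group from nitrogen to oxygen, 90 steps: +4.7 kcal/mol, 50%. Eight of ten or more of the steps of this step's class keep within 2 points of its median; allow for as much on a next step of the class.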